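Exam question: in the step `Cl[C:7]#[N+:4][N-:8]c1ccccc1.c1coc([CH:1]=[O:2])n1>>Cl[C:7]1=[N:4][N:8](c2ccccc2)[C@H:1](c2ncco2)[O:2]1`, how far have the two new bonds come at the transition state, and how high is the barrier to reach it?

As drawn, from left to right, this step is a 1,3-dipolar cycloaddition of a nitrile imine to a carbonyl group.

Partner A is `Cl[C:7]#[N+:4][N-:8]c1ccccc1`, which bears N4, C7 and N8, and partner B is `[O:2]=[CH:1]c1ncco1`, which bears C1 and O2. In partner A, C7 carries the chlorine and a triple bond to N4, and N4 bears the formal positive charge. N8, with the formal negative charge, is joined to N4 and carries the phenyl group. In partner B, C1 is the aldehyde carbon: it carries a hydrogen, a double bond to O2 and a five-membered ring that holds one oxygen and one nitrogen.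

The drawing fixes which atoms meet. O2 goes to C7 and C1 goes to N8, and these are the two bonds that form. The product therefore holds a new five-membered ring made of C7, N4, N8, C1 and O2. Nothing leaves: the chlorine stays on C7 and the phenyl group stays on N8. O2-C1 drops to a single bond, and C7-N4, drawn triple in partner A, is drawn double in the product.

The drawing leaves two things open. Does one new bond run ahead of the other, and which partner gives electrons to the other?

The optimised transition state, with its ring of five reacting atoms, has 2.04 Å for C7-O2 and 2.33 Å for N8-C1 at the transition state. The finished ring has C7-O2 at 1.36 Å at the product end of the path and N8-C1 at 1.46 Å.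

By bond order is meant the Wiberg bond order in the IAO basis, by charge the IAO charge, at B3LYP-D3(BJ)/def2-SVP. The new bonds show a bond order of 0.26 for C7-O2 at the transition state and a bond order of 0.22 for N8-C1. The bonds of the old framework show a bond order of 2.05 for C7-N4, a bond order of 1.58 for O2-C1 and a bond order of 1.33 for N4-N8.

How far has each new bond come? C7-O2 has made 25% of its change in bond order, and N8-C1 has made 22% of its change in bond order. C7-O2 and N8-C1 are about equally far along at the transition state, with a synchronicity of 0.94 at the transition state.

Where on the path does this point lie? On average the two forming bonds stand at 23% of their change in bond order at the transition state, and the saddle point is early. The path runs in one stage.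

Now the direction of electron flow. Among the frontier orbitals, the gap from the HOMO of partner B to the LUMO of partner A at B3LYP-D3(BJ)/def2-SVP, 5.1 eV, is larger than the gap from the HOMO of partner A to the LUMO of partner B at B3LYP-D3(BJ)/def2-SVP, 3.8 eV. Partner A has given up 0.13 e of charge at the transition state, and partner B has taken up 0.13 e of charge at the transition state.

What remains is the cost. The level is ωB97M-V/def2-TZVP//B3LYP-D3(BJ)/def2-SVP in the gas phase and the energies are given in electronic energy with zero-point energy, unless something else is named; a barrier is counted from the complex of the two partners. For this step the calculation gives a barrier in electronic energy with zero-point energy above the complex of the two partners at ωB97M-V/def2-TZVP//B3LYP-D3(BJ)/def2-SVP in the gas phase that comes to 8.0 kcal/mol.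

What does it take to bend each partner into shape? The electronic distortion energy of partner B at B3LYP-D3(BJ)/def2-SVP in the gas phase, 2.9 kcal/mol, is smaller than that of partner A, 12.2 kcal/mol. Against this distortion stands an electronic interaction energy of -17.1 kcal/mol between the two distorted partners at the transition state at B3LYP-D3(BJ)/def2-SVP in the gas phase.

Where does the step end? The path closes at the ring product with a reaction energy in electronic energy with zero-point energy between the minima at the two ends of the path at ωB97M-V/def2-TZVP//B3LYP-D3(BJ)/def2-SVP in the gas phase that comes to -50.8 kcal/mol.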